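Student: In this step, what sits on the reacting atoms, and which bonds change between the two sides?

Tutor: Start from the groups on the reacting atoms in the drawing: `Cl[C:1]#[N+:6][N-:9]c1ccccc1.C[C:7]#[C:4]c1ccco1>>C[c:7]1[n:9](-c2ccccc2)[n:6][c:1](Cl)[c:4]1-c1ccco1`. As drawn, from left to right, this step is a 1,3-dipolar cycloaddition of a nitrile imine to an alkyne. In the nitrile imine `Cl[C:1]#[N+:6][N-:9]c1ccccc1`, the reacting atoms are the chain C1, N6, N9. A chlorine atom sits on C1, a triple bond joins C1 to N6, and a phenyl group sits on N9. N6 carries the formal plus charge and N9 the formal minus charge. The alkyne `C[C:7]#[C:4]c1ccco1` holds its triple bond between C7 and C4. C7 bears a methyl group. C4 bears a furan ring, attached through the ring carbon next to the furan oxygen. The product `C[c:7]1[c:4](-c2ccco2)[c:1](Cl)[n:6][n:9]1-c1ccccc1` is a single molecule with no formal charge, built around a new five-membered ring. Two bonds are new on the product side. C1-C4 joins the chlorine-bearing carbon of the nitrile imine to the furan-bearing carbon of the alkyne, and N9-C7 joins the phenyl-bearing nitrogen to the methyl-bearing carbon. The new ring runs C1, C4, C7, N9, N6 and back to C1, with the two nitrogens as neighbours. No pair of bonded atoms comes apart in the drawing: C1-N6 and C4-C7, triple on the left, stand as bonds of the new ring on the right.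

Throughout this class two molecules become one; for both reaction energies the reactant side's energy is taken off the product side's: a difference between the separate, relaxed molecules of the two sides; the geometries, the harmonic frequencies and the energies all come from one level, B3LYP-D3(BJ)/def2-SVP in the gas phase; free energies are for ideal gases at 298.15 K, each species at 1 atm. This step's reaction energy is -111.6 kcal/mol in electronic energy and -90.8 kcal/mol in free energy: a correction of +20.8 kcal/mol. The entropy term alone comes to +16.9 kcal/mol: the product is one molecule where two moved and turned freely, and that motion is now vibration; zero-point energy and thermal enthalpy make up the other +3.9 kcal/mol of the correction. Over all 22,021 computed steps in which two molecules become one, whatever their class, none larger than 28 non-hydrogen atoms, the median of the corrections is +18.1 kcal/mol and four in five fall between +16.1 kcal/mol and +19.7 kcal/mol; for a step whose class is not counted, that gives: electronic reaction energy plus 18.1 kcal/mol, margin 2.0 kcal/mol. The margin is too narrow for some kinds of joining, though, whose correction is only about 15 kcal/mol. Among 384 counted steps of this class the median correction is +20.0 kcal/mol; +18.5 kcal/mol to +21.5 kcal/mol holds four in five; this step's own correction lies inside that range. Knowing the class sharpens the estimate: add 20.0 kcal/mol to the electronic reaction energy of a further step to reach the one in free energy, margin 1.5 kcal/mol, as far as that range reaches from the median; it is the correction's spread that the margin measures: how accurate the reaction energy is at this level is another matter. For this step the count of molecules alone leads to -93.5 kcal/mol, the calculation to -90.8 kcal/mol: a gap of 2.7 kcal/mol, outside the count's margin of 2.0 kcal/mol. With the class known, -111.6 kcal/mol plus 20.0 kcal/mol comes to -91.6 kcal/mol, which leaves 0.8 kcal/mol to the computed -90.8 kcal/mol, inside the class's margin of 1.5 kcal/mol; of the two the class's rule lands nearer.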